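Which bonds change, and between which atoms, in the reaction `C[C@@H:4]1[C:3](=[O:8])[CH2:6][CH:5]=[C:7]1c1ccccc1F>>C/[CH:4]=[C:7](/c1ccccc1F)[CH:5]=[CH2:6].[C-:3]#[O+:8]`?

The step drawn here, read from left to right, is a cheletropic loss of carbon monoxide from a cyclic ketone to a diene.

The carbonyl carbon C3 carries the oxygen O8 and has two carbon neighbours, C4 and C6. C4 is a stereocentre and bears a methyl group and one hydrogen. C6 is a methylene carbon. C4 is also bonded to C7, which bears an ortho-fluorophenyl group. C7 is joined by a double bond to C5, which bears one hydrogen and is bonded to C6. The reactant `C[C@@H:4]1[C:3](=[O:8])[CH2:6][CH:5]=[C:7]1c1ccccc1F` is therefore a five-membered cyclic ketone, with C3, C4, C7, C5 and C6 as its ring atoms in that order. The carbon-carbon double bond of this ring is separated from C3 on each side by one saturated carbon, C4 on the one side and C6 on the other.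

Two bonds break, C4-C3 and C6-C3, and both belong to the carbonyl carbon. C3 leaves the ring with O8 as carbon monoxide, `[C-:3]#[O+:8]`, and C3-O8, drawn double in the ketone, is drawn triple in this product, with a formal negative charge on C3 and a formal positive charge on O8. No bond forms between atoms that were unbonded in the reactant, and no hydrogen changes its atom.

The other product is the open-chain diene `[CH2:6]=[CH:5]/[C:7](=[CH:4]\C)c1ccccc1F`. In it, C4-C7 rises to a double bond, C5-C6 rises to a double bond, and C7-C5 drops to a single bond. C4 is now an alkene carbon bearing the methyl group and one hydrogen, and it is no longer a stereocentre. C6 is now a terminal methylene carbon.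

B3LYP-D3(BJ)/def2-SVP, gas phase, for energies, geometries and harmonic frequencies alike; in this class one molecule passes through the saddle point, and both barriers count from the reactant at its lowest located minimum.

The energy that vibrations keep at absolute zero, the zero-point energy, differs between starting point and saddle point: that difference is added.

The barrier goes from 57.3 kcal/mol in electronic energy to 54.6 kcal/mol with zero-point energy: by -2.7 kcal/mol.

In the 383 reactions counted for this class the median correction is -2.5 kcal/mol, four in five from -2.8 kcal/mol to -2.3 kcal/mol.

Taking 2.5 kcal/mol off the electronic barrier of each of these reactions gave the one with zero-point energy to within 0.3 kcal/mol in at least four cases in five: the margin to keep.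

Here: 54.8 kcal/mol with the median correction, 54.6 kcal/mol by the calculation: 0.2 kcal/mol apart, inside the margin.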